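`C[C:9](C)([CH:2]=O)[NH:7][CH:4]=[O:3]`

Bonds made and broken: C2-O3 forms and C9-C2 breaks. Those are the only two connections that differ between the drawn ends, `C[C:9](C)([CH:2]=O)[NH:7][CH:4]=[O:3]` on one side and `C[C-:9](C)/[NH+:7]=[CH:4]\[O:3][CH:2]=O` on the other.

Reading the reactant: C9 is the quaternary carbon. It carries two methyl groups, the aldehyde carbon C2 and the nitrogen N7. N7 bears a hydrogen and is bonded to the formyl carbon C4, whose carbonyl oxygen is O3. In the step the aldehyde group leaves C9 and ends up on O3, so the formyl unit moves from carbon to oxygen across the C9, N7, C4, O3 chain. Reading the product: O3 now bridges C4 and C2, which makes a formate ester of what used to be the amide oxygen. The drawing puts a formal negative charge on C9 and a formal positive charge on N7. The product is drawn with a double bond from N7 to C4. C4-O3 drops to a single bond.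

The saddle point and the minima on both sides of it were optimised at B3LYP-D3(BJ)/def2-SVP; all other levels below are single points on those geometries.

Questions for these notes. How high is the barrier for moving the aldehyde group from C9 to O3? How much energy separates the charge-separated product from the neutral amide? And what do the other levels give for both quantities?

Convention before any energies: energies are given in electronic energy at B3LYP-D3(BJ)/def2-SVP in the gas phase, unless something else is named, and a barrier is counted from the minimum at the reactant end of the path.

Starting with the geometry's own level, the step has a 62.5 kcal/mol barrier in electronic energy above the minimum at the reactant end of the path at B3LYP-D3(BJ)/def2-SVP in the gas phase. For the two ends of the path the calculation finds a reaction energy in electronic energy between the minima at the two ends of the path at B3LYP-D3(BJ)/def2-SVP in the gas phase that comes to 46.7 kcal/mol.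

Next, the level with the same basis set. The single points yield a 61.8 kcal/mol barrier in electronic energy above the minimum at the reactant end of the path at B3LYP/def2-SVP//B3LYP-D3(BJ)/def2-SVP in the gas phase. As for the shift, going from B3LYP-D3(BJ)/def2-SVP to B3LYP/def2-SVP//B3LYP-D3(BJ)/def2-SVP, in electronic energy in the gas phase, moves the barrier, counted from the minimum at the reactant end of the path, by 0.7 kcal/mol, which counts as about the same. Alongside it comes a reaction energy in electronic energy between the minima at the two ends of the path at B3LYP/def2-SVP//B3LYP-D3(BJ)/def2-SVP in the gas phase that comes to 45.1 kcal/mol.

Then come the two levels with the other basis set. For the one I take up now, the step comes out with a 66.5 kcal/mol barrier in electronic energy above the minimum at the reactant end of the path at M06-2X/def2-TZVP//B3LYP-D3(BJ)/def2-SVP in the gas phase. Going from B3LYP-D3(BJ)/def2-SVP to M06-2X/def2-TZVP//B3LYP-D3(BJ)/def2-SVP, in electronic energy in the gas phase, raises the barrier, counted from the minimum at the reactant end of the path, by 4.1 kcal/mol. Its two minima are separated by a reaction energy in electronic energy between the minima at the two ends of the path at M06-2X/def2-TZVP//B3LYP-D3(BJ)/def2-SVP in the gas phase that comes to 50.7 kcal/mol.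

For the remaining level, the saddle point corresponds to a 69.2 kcal/mol barrier in electronic energy above the minimum at the reactant end of the path at ωB97M-V/def2-TZVP//B3LYP-D3(BJ)/def2-SVP in the gas phase. The product end is described by a reaction energy in electronic energy between the minima at the two ends of the path at ωB97M-V/def2-TZVP//B3LYP-D3(BJ)/def2-SVP in the gas phase that comes to 54.1 kcal/mol. Against the geometry's own level, going from B3LYP-D3(BJ)/def2-SVP to ωB97M-V/def2-TZVP//B3LYP-D3(BJ)/def2-SVP, in electronic energy in the gas phase, raises the barrier, counted from the minimum at the reactant end of the path, by 6.8 kcal/mol.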